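Note to self: one saddle point, many barriers. Bonds to make and break in `N#C[C:9](=[CH2:3])[CH-:1][N+:8]#[C:6]c1ccc(F)cc1>>N#C[C:9]1=[CH:1][N:8]=[C:6](c2ccc(F)cc2)[CH2:3]1`: C6-C3 has to form, and no bond is drawn as breaking. C3 is the methylene end, C6 is the carbon that carries the fluorophenyl group, and the cyano group stays on C9. C9-C3 drops to a single bond and C1-C9 rises to a double bond, while C6-N8 goes from triple as drawn to double. In the reactant, C1 carries the formal negative charge and N8 the formal positive one; the product has neither charge. The drawn product holds a five-membered ring.

As drawn, from left to right, this step is a 1,5-electrocyclisation of a C-vinyl nitrile ylide.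

How high is the climb to that ring? And which climb do I mean: what does each kind of energy give for the same saddle point, and what does each level give on the same geometries?

Here the level is ωB97M-V/def2-TZVP//B3LYP-D3(BJ)/def2-SVP in the gas phase, energies are told in electronic energy and a barrier is measured from the reactant at its lowest located minimum, save where something else is named. For the step itself, the calculation gives an 8.5 kcal/mol barrier in electronic energy above the reactant at its lowest located minimum at ωB97M-V/def2-TZVP//B3LYP-D3(BJ)/def2-SVP in the gas phase.

Now walk through the kinds of energy, one at a time. Zero-point energy comes next, with an 8.3 kcal/mol barrier in electronic energy with zero-point energy above the reactant at its lowest located minimum at ωB97M-V/def2-TZVP//B3LYP-D3(BJ)/def2-SVP in the gas phase. As a shift, the barrier, counted from the reactant at its lowest located minimum, moves by 0.2 kcal/mol when electronic energy with zero-point energy takes the place of electronic energy at B3LYP-D3(BJ)/def2-SVP in the gas phase: the two values count as about the same. Enthalpy gives a 7.7 kcal/mol barrier in enthalpy above the reactant at its lowest located minimum at ωB97M-V/def2-TZVP//B3LYP-D3(BJ)/def2-SVP in the gas phase. As a shift, the barrier, counted from the reactant at its lowest located minimum, moves by 0.8 kcal/mol when enthalpy takes the place of electronic energy at B3LYP-D3(BJ)/def2-SVP in the gas phase: the two values count as about the same. Then free energy, where the step has a 9.8 kcal/mol barrier in free energy (harmonic, 1 atm) above the reactant at its lowest located minimum at ωB97M-V/def2-TZVP//B3LYP-D3(BJ)/def2-SVP in the gas phase. Seen as a shift, the barrier, counted from the reactant at its lowest located minimum, rises by 1.3 kcal/mol when free energy (harmonic, 1 atm) takes the place of electronic energy at B3LYP-D3(BJ)/def2-SVP in the gas phase. Treating the low modes differently gives a 9.1 kcal/mol barrier in free energy (low modes after Grimme, 1 atm) above the reactant at its lowest located minimum at ωB97M-V/def2-TZVP//B3LYP-D3(BJ)/def2-SVP in the gas phase. Put as a shift, the barrier, counted from the reactant at its lowest located minimum, moves by 0.6 kcal/mol when free energy (low modes after Grimme, 1 atm) takes the place of electronic energy at B3LYP-D3(BJ)/def2-SVP in the gas phase: the two values count as about the same.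

One setting remains for free energy. A standard state is the reference concentration at which each dissolved species is counted when its free energy is quoted. Moving to the molar state, the harmonic treatment gives a 9.8 kcal/mol barrier in free energy (harmonic, 1 M) above the reactant at its lowest located minimum at ωB97M-V/def2-TZVP//B3LYP-D3(BJ)/def2-SVP in the gas phase. The low-mode treatment gives a 9.1 kcal/mol barrier in free energy (low modes after Grimme, 1 M) above the reactant at its lowest located minimum at ωB97M-V/def2-TZVP//B3LYP-D3(BJ)/def2-SVP in the gas phase.

Now the level of theory, with the structures left alone. Side by side, with B3LYP-D3(BJ)/def2-SVP as the reference, M06-2X/6-31G(d)//B3LYP-D3(BJ)/def2-SVP moves the barrier, counted from the reactant at its lowest located minimum, by no more than 0.1 kcal/mol, in electronic energy in the gas phase: the two values count as about the same. Likewise, with B3LYP-D3(BJ)/def2-SVP as the reference, ωB97X-D/6-311+G(d,p)//B3LYP-D3(BJ)/def2-SVP moves the barrier, counted from the reactant at its lowest located minimum, by no more than 0.7 kcal/mol, in electronic energy in the gas phase: the two values count as about the same. The full set of values belongs in these notes too: with the saddle point and the minima on both sides kept as optimised at B3LYP-D3(BJ)/def2-SVP, the barrier in electronic energy above the reactant at its lowest located minimum in the gas phase comes to 10.6 kcal/mol at B3LYP-D3(BJ)/def2-SVP, 10.5 kcal/mol at M06-2X/6-31G(d), 9.9 kcal/mol at ωB97X-D/6-311+G(d,p) and 8.5 kcal/mol at ωB97M-V/def2-TZVP.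

Where does the step lead? The closure has a -53.0 kcal/mol reaction energy in electronic energy between the minima at the two ends of the path at ωB97M-V/def2-TZVP//B3LYP-D3(BJ)/def2-SVP in the gas phase. The same step shows a -46.1 kcal/mol reaction energy in electronic energy between the minima at the two ends of the path at B3LYP-D3(BJ)/def2-SVP in the gas phase.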